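Read as drawn, the reaction is `COc1ccc(/[CH:1]=[CH:6]/[CH2:5][SiH2:4]C)cc1>>COc1ccc([C@H:1]([CH:6]=[CH2:5])[SiH2:4]C)cc1`, and the groups at its reacting atoms can be set out before anything is said of what moves. In the reactant, C1 is one carbon of a carbon-carbon double bond. It bears one hydrogen and an aryl ring, a phenyl ring with a methoxy group para to the point of attachment. C6, the other carbon of that double bond, bears one hydrogen and is bonded to C5. C5 is a methylene carbon that stands between C6 and silicon. Si4 bears a methyl group and two hydrogens, and C5 is its fourth neighbour. The reactant thus has its silicon on the carbon at the end of the chain remote from the aryl ring. In the product the same silyl group stands on C1, the carbon that carries the aryl ring. C1 now has four different neighbours, the aryl ring, one hydrogen, Si4 and C6, and it is drawn as a stereocentre with one configuration. C6 and C5 make up a vinyl group on C1, with C5 as its methylene end.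

The step drawn here, read from left to right, is a 1,3-silyl shift of an allylsilane.

The account of the step is short, for reactant and product are isomers and only four atoms change their bonding. Si4-C1 forms, a new bond from silicon to the carbon bearing the aryl ring. Si4-C5 breaks, and C5 is left without silicon. In the same step, C5-C6 rises to a double bond and C6-C1 drops to a single bond. The double bond has therefore changed place along the chain of three carbons, while the silicon has travelled from one end of that chain to the other. One bond forms and one breaks, and C6 stays bonded to both C1 and C5 throughout. The methyl group and the two hydrogens stay on Si4. The aryl ring stays on C1, and its methoxy group is untouched. C5 keeps its two hydrogens, and C1 and C6 keep theirs.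

Counted from the minimum at the reactant end of the path, the energies are electronic, at B3LYP-D3(BJ)/def2-SVP in the gas phase; how far a bond has come is measured by the share made of its change in Wiberg bond order from end to end of the path. The step has a barrier of 49.9 kcal/mol and a reaction energy of +6.5 kcal/mol. The saddle point in numbers: Si4-C1 2.37 Å (bond order 0.23) and Si4-C5 2.44 Å (bond order 0.19). 53%: so far, on the mean, the two forming and breaking bonds have come at the saddle point; over 151 steps of the class, computed alike, the median is 51%, and the middle eight tenths run from 49% to 53%: this step lies at the upper edge of that span, within a point of its end. Of these steps the half with a reaction energy of +4.1 kcal/mol or under has its saddle points at a median of 51%, the other half at 52%: within a point of each other: in this class the two halves do not part; this step is of the more uphill half. Beside two other classes computed alike, from the most downhill on, each with its median reaction energy and the median of how far the bonds have come at its saddle points: a diimide reduction of an alkyne, 72 steps: -89.3 kcal/mol, 15%; a 1,3-shift of boron from carbon to oxygen in an alpha-boryl ketone, 64 steps: -14.2 kcal/mol, 52%; this step's class, 151 steps: +4.1 kcal/mol, 51%. Of every 100 steps of this step's class 0 have the bond in Si4-C1's place further along at the saddle point, 98 the one in Si4-C5's place, and in 2 the two are level or no call can be made; in this step Si4-C5 is the further along. Within 2 points of the median of this step's class: there lie eight of ten or more of its steps, and so much a next step of the class has to allow for.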